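How much of the new ring is in place when this reaction stands at the top of its climb? Let us put the step on the board: `CSc1ccc([N:6]=[N+:5]=[N-:1])cc1.FC(F)(F)[C:4]#[N:8]>>CSc1ccc(-[n:6]2[n:5][n:1][n:8][c:4]2C(F)(F)F)cc1`. As drawn, from left to right, this step is a 1,3-dipolar cycloaddition of an organic azide to a nitrile. Partner A is `CSc1ccc([N:6]=[N+:5]=[N-:1])cc1`, which bears N1, N5 and N6, and partner B is `[N:8]#[C:4]C(F)(F)F`, which bears C4 and N8.

We read the drawing slowly. N6 carries the benzene ring, and that ring has a methylsulfanyl group at the para position. N5 stands in the middle of the azide and N1 at its end. C4 carries the trifluoromethyl group and is triple-bonded to N8. We need two new bonds, N6-C4 and N1-N8. The product has a five-membered ring of four nitrogens and one carbon.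

That leaves us with open questions. Does the path pause at an intermediate? How long are the new bonds at the saddle point, and how far have they come? Which partner gives electrons? What does it cost to bend each partner into shape?

The path runs in one stage. The optimised saddle point has 1.90 Å for N6-C4 and 2.13 Å for N1-N8 at the transition state. In the finished ring we find N6-C4 measuring 1.36 Å at the product end of the path and N1-N8 measuring 1.35 Å.

Now we need a measure of progress, and by bond order is meant the Wiberg bond order in the IAO basis, by charge the IAO charge, at B3LYP-D3(BJ)/def2-SVP. On this measure, N6-C4 stands at 33% of its change in bond order at the transition state, and N1-N8 stands at 25% of its change in bond order. On average the two forming bonds stand at 29% of their change in bond order, and the saddle point is early. What of the multiple bonds of the two partners? At the saddle point we read a bond order of 2.17 for N5-N1 at the transition state and a bond order of 2.46 for C4-N8.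

Which way does charge move? Partner A has given up 0.15 e of charge at the transition state, and partner B has taken up 0.15 e of charge at the transition state.

We can now turn to the energies, and barriers are counted from the separated molecules; unless something else is named they are given in electronic energy, in the gas phase, at ωB97X-D/def2-TZVP//B3LYP-D3(BJ)/def2-SVP. The climb comes out as a 22.8 kcal/mol barrier in electronic energy above the separated molecules at ωB97X-D/def2-TZVP//B3LYP-D3(BJ)/def2-SVP in the gas phase. What does the bending cost each partner? The electronic distortion energy of partner A at B3LYP-D3(BJ)/def2-SVP in the gas phase, 22.0 kcal/mol, is larger than that of partner B, 10.7 kcal/mol. And what do the bent partners get back from each other? The calculation finds an electronic interaction energy of -17.9 kcal/mol between the two distorted partners at the transition state at B3LYP-D3(BJ)/def2-SVP in the gas phase.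

Where does the step end? The computed end point is a reaction energy of -34.7 kcal/mol in electronic energy between the separate, relaxed molecules of the two sides at ωB97X-D/def2-TZVP//B3LYP-D3(BJ)/def2-SVP in the gas phase.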